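The groups on and next to the reacting atoms can be read straight off the drawing: `[BH3-:3][NH3+:5].C/[CH:7]=[N:6]/c1ccc(F)cc1>>[BH2:3][NH2:5].C[CH2:7][NH:6]c1ccc(F)cc1`. As drawn, from left to right, this step is a transfer of two hydrogens from an amine borane to an imine.

The boron compound, `[BH3-:3][NH3+:5]`, is the plain parent amine borane: B3 carries three hydrogens, H3 among them, and N5 carries three, H5 among them. Nothing but hydrogen sits on either atom beyond the B3-N5 link, and the drawing puts a formal minus charge on B3 and a formal plus charge on N5. In the imine, `C/[CH:7]=[N:6]/c1ccc(F)cc1`, C7 carries a methyl group and one hydrogen. N6 carries a phenyl ring with a fluorine para to N6. H5 passes from N5 to N6: H5-N5 breaks and H5-N6 forms. H3 passes from B3 to C7: B3-H3 breaks and H3-C7 forms. C7-N6 drops to a single bond. The boron product, `[BH2:3][NH2:5]`, has two hydrogens on B3 and two on N5, and is drawn with neither formal charge. The other product, `C[CH2:7][NH:6]c1ccc(F)cc1`, is an amine: N6 now holds the former H5, the fluorinated ring and an ethyl group, whose C7 carries the former H3.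

Every barrier is taken from the separated molecules; nothing was optimised in a solvent model: the gas-phase geometries are kept, and the energy in such a model is computed on them as they are; the level is B3LYP-D3(BJ)/def2-SVP throughout, and the kind of energy is electronic. This step has a barrier of 2.9 kcal/mol in the gas phase and one of 12.8 kcal/mol in a conductor-like polarizable continuum model of acetonitrile; that makes a shift of +9.9 kcal/mol. Looking at all 117 counted steps of this class, eight of ten shifts lie from +6.9 kcal/mol to +11.1 kcal/mol, around a median of +9.4 kcal/mol; this step is one of the counted; it lies within that span. For a further step that belongs to this class, the class's rule gives that step's barrier in the conductor-like model of acetonitrile as the one in the gas phase plus 9.4 kcal/mol, the margin being 2.5 kcal/mol, the farthest that the span runs from its median; the margin is on the shift alone, not on how true the continuum model is. Carried out on this step, the rule gives 2.9 kcal/mol plus 9.4 kcal/mol, that is 12.3 kcal/mol; the barrier computed in the conductor-like model of acetonitrile is 12.8 kcal/mol, a distance of 0.5 kcal/mol, inside the margin; without the 9.4 kcal/mol of the rule the gap is 9.9 kcal/mol. With the geometries unchanged, a better level, ωB97M-V/def2-TZVP, gives this step a gas-phase barrier of 10.2 kcal/mol.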